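Let us put the two reactions side by side on the board. On the left we draw `[CH:5]#[N+:4][O-:7]`, and beside it `[O-:7][N+:4]#[C:5]c1cccc(Cl)c1`, and each of them meets the same alkene, `[CH2:1]=[C:8](C)C`. The whole difference is the group on C5: a hydrogen in one member, a 3-chlorophenyl ring in the other. That group sits directly on a reacting atom. C5-C1 forms at the methylene end of the alkene, O7-C8 forms at the carbon that bears the two methyl groups, C5-N4 drops from a triple to a double bond, and C1-C8 drops to a single bond. The drawn product of the hydrogen member is `CC1(C)CC=NO1`, a five-membered ring, and the other member gives `CC1(C)CC(c2cccc(Cl)c2)=NO1`.

Before any energy goes on the board, what would one guess from these drawings alone? The forecaster reasoned that an aryl ring on C5 would conjugate with the carbon-nitrogen-oxygen unit and would lower the energy of the starting molecule. It reasoned that this conjugation would be partly lost as C5 bends and bonds to C1, so that the distortion penalty would grow. The forecaster thought that a hydrogen on C5 would bend at little cost and would leave nothing in the way of the incoming alkene. The forecaster judged the meta chlorine a small perturbation that would not reverse this conjugation effect. The forecaster expected the hydrogen member to have the clearly lower barrier and the aryl member to lie a clear gap above it.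

What follows is electronic energy at ωB97M-V/def2-TZVP on geometries from B3LYP-D3(BJ)/def2-SVP in the gas phase wherever nothing else is named, with each barrier counted from the separated molecules. On the ordering of the two members: the blind forecast that the hydrogen member would have the lower barrier does not hold: the barrier in electronic energy above the separated molecules at ωB97M-V/def2-TZVP//B3LYP-D3(BJ)/def2-SVP in the gas phase for the hydrogen member, 14.3 kcal/mol, is higher than that for the 3-chlorophenyl member, 12.7 kcal/mol. The blind forecast of 3.5 kcal/mol for the gap by which the hydrogen member would lie below the other, both barriers taken in electronic energy above the separated molecules at ωB97M-V/def2-TZVP//B3LYP-D3(BJ)/def2-SVP in the gas phase, came out 5.1 kcal/mol too large. Going from the hydrogen on C5 to the 3-chlorophenyl ring, the barrier in electronic energy above the separated molecules at ωB97M-V/def2-TZVP//B3LYP-D3(BJ)/def2-SVP in the gas phase of the 3-chlorophenyl member lies 1.6 kcal/mol below that of the hydrogen member.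

Now we look inside each transition state. Bond orders are Wiberg bond orders in the IAO basis and charges are IAO charges, at B3LYP-D3(BJ)/def2-SVP. How far has each new bond come when the system reaches the top? We ask about C5-C1, the bond that forms at the atom we changed, then about O7-C8 at the oxygen end of the unit, and then about the charges on the atoms around them. The two members are about the same in the share of its change in bond order that C5-C1 has made, the share of its change in bond order that O7-C8 has made, the charge on O7, the charge on C1 and the charge on C8, all at the transition state. That leaves C5 itself, the atom that carries the change. The charge on C5 at the transition state of the 3-chlorophenyl member, 0.03 e, is more positive than that at the transition state of the hydrogen member, -0.14 e.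

Where does each saddle point stand on its path? The transition state is early in both members. At the end of the step, with the ring closed, the reaction energy in electronic energy between the separate, relaxed molecules of the two sides at ωB97M-V/def2-TZVP//B3LYP-D3(BJ)/def2-SVP in the gas phase for the hydrogen member, -51.3 kcal/mol, is higher than that for the 3-chlorophenyl member, -53.3 kcal/mol. Back to the barriers once again: the barrier in electronic energy above the separated molecules at B3LYP-D3(BJ)/def2-SVP in the gas phase for the hydrogen member, 9.6 kcal/mol, is higher than that for the 3-chlorophenyl member, 7.7 kcal/mol.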